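Take the chloro member as drawn, `CC(C)/[CH:4]=[N+:9](/C)[CH2-:8].Cl[C:2]#[CH:1]>>CC(C)[C@H:4]1[N:9](C)[CH2:8][C:2](Cl)=[CH:1]1`, and name the bonds that have to be made: C4-C1 and C8-C2. What else changes in the drawing? C4-N9 drops to a single bond, and C1-C2 drops from a triple bond to a double bond. You will find no bond that breaks outright. At the transition state the reacting atoms C4, N9, C8, C2 and C1 form a ring of five atoms, and that holds for all four members.

Now look at what goes in. One reactant is common to all four members, `[CH2-:8]/[N+:9](C)=[CH:4]\C(C)C`. In it, C4 bears the isopropyl group, N9 carries a methyl group and the positive charge, and C8 is the methylene end with the negative charge. The other reactant carries the group that varies: `C#CCl` for chloro, `C#COC` for methoxy, `C#CBr` for bromo and `C#CSC` for methylthio.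

Where does the change sit? Directly on C2, one of the atoms that takes up a new bond, while C1 keeps its hydrogen in every member. You can sort the members into two pairs as drawn. In the chloro and bromo members a halogen is bonded to C2. In the methoxy and methylthio members an oxygen or a sulfur is bonded to C2, and that atom bears a methyl group.

That leaves two questions open. How high is the barrier in each member? And which other quantity changes along with it?

You need one convention before any number: unless something else is named, an energy here is an electronic energy at ωB97M-V/def2-TZVP on geometries from B3LYP-D3(BJ)/def2-SVP in the gas phase and a barrier is counted from the separated molecules. So how do the four members line up? In rising order of the barrier in electronic energy above the separated molecules at ωB97M-V/def2-TZVP//B3LYP-D3(BJ)/def2-SVP in the gas phase: the methylthio member, -3.5 kcal/mol; the bromo member, -1.3 kcal/mol, and the chloro member, -0.6 kcal/mol, and the methoxy member, -0.5 kcal/mol, about the same. Across the series the calculation gives a range of 3.0 kcal/mol between the lowest and the highest value of the barrier in electronic energy above the separated molecules at ωB97M-V/def2-TZVP//B3LYP-D3(BJ)/def2-SVP in the gas phase in the series.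

Now take the other quantities one at a time, and set each beside that order yourself. Start with the reaction energy. In rising order of the reaction energy in electronic energy between the separate, relaxed molecules of the two sides at ωB97M-V/def2-TZVP//B3LYP-D3(BJ)/def2-SVP in the gas phase: the methoxy member, -98.3 kcal/mol; the chloro member, -95.4 kcal/mol, and the bromo member, -94.9 kcal/mol, about the same; the methylthio member, -88.0 kcal/mol.

Next, a distance. How far apart are C4 and C1 at the saddle point? In rising order of the length of C4-C1 at the transition state: the methylthio member, 2.50 Å; the chloro member, 2.70 Å, and the bromo member, 2.72 Å, about the same; the methoxy member, 2.77 Å.

You need one definition here: by bond order is meant the Wiberg bond order in the IAO basis, at B3LYP-D3(BJ)/def2-SVP. Where on the path does the saddle point sit? The transition state is early in all four members.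

Which of the two new bonds has come further? Begin with the chloro member: C4-C1 has covered 12% of the way to its product bond order at the transition state of the chloro member, and C8-C2 has covered 15% of the way to its product bond order. How does the calculation read that pair? At the transition state of the chloro member, C8-C2 and C4-C1 are about equally far along.

Move to the bromo member, where C4-C1 has covered 11% of the way to its product bond order at the transition state of the bromo member, and C8-C2 has covered 13% of the way to its product bond order. For this pair, C8-C2 and C4-C1 are about equally far along at the transition state of the bromo member.

Then the methoxy member: C4-C1 has covered 12% of the way to its product bond order at the transition state of the methoxy member, and C8-C2 has covered 16% of the way to its product bond order. Here too the calculation has a verdict: at the transition state of the methoxy member, C8-C2 and C4-C1 are about equally far along.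

And the methylthio member? In this case, C4-C1 has covered 16% of the way to its product bond order at the transition state of the methylthio member, and C8-C2 has covered 13% of the way to its product bond order.

One last question: how evenly do the bonds change in each member? For the two halogen members you get a synchronicity of 0.90 at the transition state of the chloro member and a synchronicity of 0.91 at the transition state of the bromo member. The remaining pair shows a synchronicity of 0.84 at the transition state of the methoxy member and a synchronicity of 0.89 at the transition state of the methylthio member.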